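Start with the groups on the reacting atoms in `c1ccc([N+:5](=[CH2:4])[O-:3])cc1.N#CC[CH:2]=[CH2:6]>>N#CC[C@@H:2]1[CH2:4][N:5](c2ccccc2)[O:3][CH2:6]1`. As drawn, from left to right, this step is a 1,3-dipolar cycloaddition of a nitrone to an alkene. The nitrone `[CH2:4]=[N+:5]([O-:3])c1ccccc1` has a plain methylene carbon, C4, at one end of the dipole, and O3, drawn with a formal minus charge, at the other. The middle atom of the dipole, N5, is drawn with a formal plus charge and bears the phenyl group. The alkene `[CH2:6]=[CH:2]CC#N` has a methylene end, C6, and an inner carbon, C2, which bears the cyanomethyl group. The cyano group stands one carbon out from C2, on the methylene of that group. The product `N#CC[C@H:2]1[CH2:6][O:3][N:5](c2ccccc2)[CH2:4]1` is a single molecule, a saturated five-membered ring with nitrogen and oxygen side by side. Two bonds form: C4-C2 forms between the carbon of the nitrone and the inner alkene carbon, and O3-C6 forms between the oxygen of the nitrone and the methylene end of the alkene. The double bond of each starting molecule is gone: C4-N5 drops to a single bond, and C2-C6 drops to a single bond. The formal charges on N5 and O3 are gone on the product side as well. C2 is drawn as a stereocentre in the ring, with the cyanomethyl group as its substituent. Energies, geometries and harmonic frequencies alike come from B3LYP-D3(BJ)/def2-SVP, gas phase; a reaction energy here is the product side's energy less the reactant side's, taken between the separate, relaxed molecules of the two sides; throughout this class two molecules become one. In electronic energy the reaction energy is -37.2 kcal/mol, with zero-point energy -32.3 kcal/mol: this step's correction comes to +4.9 kcal/mol. Zero-point energy is what vibrations hold even at absolute zero; one molecule made from two has more vibrations than the two had together. Taking every class together, over 22,029 computed steps in which two molecules become one, none larger than 28 non-hydrogen atoms, around a median of +4.5 kcal/mol, four in five of the corrections lie from +3.4 kcal/mol to +5.6 kcal/mol; for a similar step of a class not counted here: add 4.5 kcal/mol to its electronic reaction energy; margin 1.1 kcal/mol. That count is mostly of cycloadditions, though, and a whole class of any kind can lie outside its margin. In this class by itself 494 steps are counted: a median correction of +4.2 kcal/mol, with four in five from +3.6 kcal/mol to +4.7 kcal/mol; the step told here stands over that range. The class's rule gives a further step's reaction energy with zero-point energy as its electronic reaction energy plus 4.2 kcal/mol, give or take 0.6 kcal/mol (how far that range reaches from its median); what the margin covers is the correction's spread, not the error of a reaction energy. Here the rule by the count of molecules yields -32.7 kcal/mol and the calculation -32.3 kcal/mol: a gap of 0.4 kcal/mol, inside that rule's margin of 1.1 kcal/mol. By the class's rule the estimate is -37.2 kcal/mol plus 4.2 kcal/mol, or -33.0 kcal/mol: a gap of 0.7 kcal/mol to the computed -32.3 kcal/mol, outside that rule's margin of 0.6 kcal/mol; here the coarser rule comes nearer.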